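The bonds to be made and broken carry their atom labels in the reaction `C/[CH:8]=[CH:2]/C.[H]/N=[C:1](/C)[NH2:5]>>[H]/N=[C:1](/C)[C@@H:2](C)[C@H:8](C)[NH2:5]`. This step is classed by the bonds that change in it: a carbon-carbon bond forms, a carbon-nitrogen bond forms, a carbon-nitrogen bond breaks and a carbon-carbon double bond becomes a single bond; the other members are steps that start from two molecules, taken from a public data set and computed anew, that share this pattern. In the steps of one class the same bonds change and the same ones share an atom; the members have at most 10 non-hydrogen atoms. Two new bonds are needed, C1-C2 and N5-C8; one old bond, C1-N5, breaks, and C8-C2 drops to a single bond. One reactant is a four-carbon alkene drawn trans: the double bond joins C2 and C8, and each of these two carbons bears one methyl group and one hydrogen. The other reactant is acetamidine, whose carbon C1 bears a methyl group, an imino group and the amino nitrogen N5 with its two hydrogens. At the saddle point the reacting atoms C1, C2, C8 and N5 form a ring of four atoms, whose sides are C1-C2, C8-C2, N5-C8 and C1-N5. The product is an open chain. In it C1 bears C2 in place of N5, beside its methyl and imino groups. C2 bears C1, C8, a methyl group and a hydrogen, and C8 bears C2, N5, a methyl group and a hydrogen. N5 is now an amino group on C8, and C2 and C8 are drawn as stereocentres with defined configuration. The two barriers told here count from the separated molecules; in this class two molecules meet at the saddle point; all at B3LYP-D3(BJ)/def2-SVP in the gas phase, the geometries and harmonic frequencies too. No vibration is ever at rest; what all of them keep at absolute zero is the zero-point energy, and its change enters the barrier. With zero-point energy the barrier of this step reads 59.3 kcal/mol, in electronic energy 58.4 kcal/mol: they differ by the correction, +0.9 kcal/mol. 210 steps counted for the class: a median correction of +1.1 kcal/mol, four in five between +0.3 kcal/mol and +1.9 kcal/mol; this step's correction lies inside that range. The rule to carry over: electronic barrier plus 1.1 kcal/mol gives the barrier with zero-point energy, within 0.8 kcal/mol for at least four in five counted steps. The rule's answer for this step is 59.5 kcal/mol, the calculated barrier 59.3 kcal/mol; they part by 0.2 kcal/mol: inside the margin.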